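The bonds to be made and broken are read from the labelled reaction: `Fc1cc(F)cc([C:8]2=[CH:1][C@@H:3]3[CH:10]=[CH:9][C@H:7]2[CH2:11][CH2:2]3)c1>>Fc1cc(F)cc(-[c:8]2[cH:1][cH:3][cH:10][cH:9][cH:7]2)c1.[CH2:11]=[CH2:2]`. As drawn, from left to right, this step is a retro-Diels-Alder loss of an alkene from a bicyclooctadiene to an arene. The reactant `Fc1cc(F)cc([C:8]2=[CH:1][C@@H:3]3[CH:10]=[CH:9][C@H:7]2[CH2:11][CH2:2]3)c1` is a bicyclic hydrocarbon with one aryl substituent. Its two bridgehead carbons, C3 and C7, each carry one hydrogen and are joined by three two-carbon bridges. One bridge is the alkene C1-C8, the second is the alkene C9-C10, and the third is the saturated unit C2-C11, whose two methylene carbons bear two hydrogens each. The substituent stands on C8: a phenyl ring with fluorine at both meta positions. C1, C9 and C10 each bear one hydrogen. C3 and C7 are stereocentres as drawn. The two alkene bridges and the two bridgeheads make up a six-membered ring, in the sequence C1, C3, C10, C9, C7, C8. The aryl substituent and its two fluorines stand outside the changing bonds. C3-C2 and C7-C11 are the two bonds that break, one at each bridgehead, and no bond forms between atoms that were apart. Their loss frees the C2-C11 unit from the bicycle, and C11-C2 rises to a double bond. Within the six-membered ring, C3-C1, C3-C10, C8-C7 and C7-C9 gain double-bond character, while C1-C8 and C9-C10, each a double bond as drawn in the reactant, give up double-bond character. The products are ethene, `C=C`, and the biaryl `Fc1cc(F)cc(-[c:8]2[cH:1][cH:3][cH:10][cH:9][cH:7]2)c1`, whose new benzene ring carries the difluorophenyl group at C8 and one hydrogen on each of its other five carbons. In this class one molecule passes through the saddle point; level, geometries and harmonic frequencies: B3LYP-D3(BJ)/def2-SVP; an ideal gas, 298.15 K, 1 atm; barriers count from the reactant at its lowest located minimum. A Gibbs free energy of activation adds to the electronic barrier the changes in zero-point energy, thermal enthalpy and, times minus the temperature, entropy. 29.3 kcal/mol in electronic energy, 26.4 kcal/mol in free energy: a correction of -2.9 kcal/mol. The entropy term alone comes to -0.5 kcal/mol: a single molecule keeps its translation and nearly all its rotation on the way to the saddle point. Four in five of 113 counted reactions of the class show a correction from -3.4 kcal/mol to -2.7 kcal/mol, median -3.0 kcal/mol; here it lies inside that range. For a further reaction of the class: its electronic barrier less 3.0 kcal/mol, margin 0.4 kcal/mol: enough in at least four of five counted reactions. Here: 26.3 kcal/mol with the median correction, 26.4 kcal/mol by the calculation: 0.1 kcal/mol apart, inside the margin.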